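The reactant `[H]/N=[CH:7]/[C:1](C)(C)[C:8](C)=O` carries two functions around one quaternary carbon. C1 bears two methyl groups, the imine carbon C7 and the acetyl carbon C8. C7 is doubly bonded to nitrogen and holds the hydrogen H7; C8 is doubly bonded to oxygen and carries a methyl group of its own. The products are `C[C:1](C)=[C:7]=N` and `C[CH:8]=O`, so the molecule divides at the quaternary centre. C1-C8 breaks, and the acetyl fragment departs with a hydrogen that it did not have at the start. C7-H7 breaks and C8-H7 forms, which turns the acetyl group into acetaldehyde. What remains has C1 drawn with a double bond to C7, which keeps its double bond to nitrogen; C1-C7 rises to a double bond.

At the saddle point the reacting atoms C1, C7, H7 and C8 form a ring of four atoms. The hydrogen has to pass from C7 to C8 across the very carbon from which C8 is detaching. How high is the barrier of such a step, and how far does the number depend on the level at which it is evaluated?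

The saddle point and the minima on both sides were optimised once, and every further level is a single point on those structures. As to conventions, energies are given in electronic energy at B3LYP-D3(BJ)/def2-SVP in the gas phase, unless something else is named, and a barrier is counted from the minimum at the reactant end of the path. For the geometry's own level the calculation gives a barrier in electronic energy above the minimum at the reactant end of the path at B3LYP-D3(BJ)/def2-SVP in the gas phase that comes to 78.0 kcal/mol. The products' end of the path lies at a reaction energy in electronic energy between the minima at the two ends of the path at B3LYP-D3(BJ)/def2-SVP in the gas phase that comes to 28.6 kcal/mol.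

The nearest relative by name is the same functional and basis set with the dispersion term left out. Here the result is a barrier in electronic energy above the minimum at the reactant end of the path at B3LYP/def2-SVP//B3LYP-D3(BJ)/def2-SVP in the gas phase that comes to 77.6 kcal/mol, and alongside it stands a reaction energy in electronic energy between the minima at the two ends of the path at B3LYP/def2-SVP//B3LYP-D3(BJ)/def2-SVP in the gas phase that comes to 26.6 kcal/mol. On the role of that term, at B3LYP-D3(BJ)/def2-SVP, in electronic energy, the D3(BJ) dispersion term moves the barrier, counted from the minimum at the reactant end of the path, by 0.4 kcal/mol, which counts as about the same.

The remaining level differs in both functional and basis set. Its single points yield a barrier in electronic energy above the minimum at the reactant end of the path at ωB97M-V/def2-TZVP//B3LYP-D3(BJ)/def2-SVP in the gas phase that comes to 83.3 kcal/mol, accompanied by a reaction energy in electronic energy between the minima at the two ends of the path at ωB97M-V/def2-TZVP//B3LYP-D3(BJ)/def2-SVP in the gas phase that comes to 30.8 kcal/mol. Against the geometry's own level, in electronic energy in the gas phase, the change from B3LYP-D3(BJ)/def2-SVP to ωB97M-V/def2-TZVP//B3LYP-D3(BJ)/def2-SVP raises the barrier, counted from the minimum at the reactant end of the path, by 5.3 kcal/mol.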